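Question: which bonds change in this step, and where does the step stand in its class? In `CC[N+:9](=[CH2:3])[O-:1].FC(F)(F)OC[C:5]#[CH:4]>>CC[N:9]1[CH2:3][CH:4]=[C:5](COC(F)(F)F)[O:1]1`, an ethyl group sits on N9, C3 is a methylene end with two hydrogens, and O1 is bonded to N9 alone. In the other molecule, C4 carries one hydrogen, and C5 carries a methylene group whose oxygen bears a trifluoromethyl group. As drawn, from left to right, this step is a 1,3-dipolar cycloaddition of a nitrone to an alkyne.

The nitrone `[CH2:3]=[N+:9]([O-:1])CC` is neutral as a whole, with a formal positive charge on N9 and a formal negative charge on O1. The alkyne `[CH:4]#[C:5]COC(F)(F)F` carries no formal charges, and neither does the product `CC[N:9]1[CH2:3][CH:4]=[C:5](COC(F)(F)F)[O:1]1`. Two bonds are new on the product side: C3-C4 forms between the methylene end of the nitrone and the hydrogen-bearing carbon of the alkyne, and O1-C5 forms between the nitrone oxygen and the alkyne carbon with the side chain. No bond between two atoms is gone on the product side. The double bond C3-N9 drops to a single bond, and the triple bond C4-C5 is a double bond in the product. The atoms N9, C3, C4, C5 and O1 make up a ring of five atoms in the product, with the ethyl group on N9 and the side chain on C5.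

By reaction energy is meant the difference between the separate, relaxed molecules of the two sides; one set of geometries, optimised at B3LYP-D3(BJ)/def2-SVP, serves both levels; electronic energies in the gas phase are used throughout. From B3LYP-D3(BJ)/def2-SVP to B3LYP-D3(BJ)/def2-TZVP this step's reaction energy goes from -52.7 kcal/mol to -45.3 kcal/mol, a shift of +7.4 kcal/mol. Over 416 counted steps of this class, the same change of level shifts the reaction energy by +7.6 kcal/mol in the median, by +6.4 kcal/mol to +8.9 kcal/mol in eight of ten; this step, one of those counted, lies inside that span. For a further step in this class, add 7.6 kcal/mol to the value at B3LYP-D3(BJ)/def2-SVP, and the result estimates its reaction energy at B3LYP-D3(BJ)/def2-TZVP, give or take 1.3 kcal/mol (how far the span above reaches from its median); the margin tells how well the one level can stand in for the other in this class, not how accurate either is. Applied to this step, the rule turns -52.7 kcal/mol into -45.1 kcal/mol (plus 7.6 kcal/mol); at B3LYP-D3(BJ)/def2-TZVP the calculation gives -45.3 kcal/mol, 0.2 kcal/mol away, inside the margin.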